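The difluoromethyl member is `FC(F)C[C:8](CC(F)F)=[O+:3][O-:9].C[OH:7]>>C[O:7][C:8](CC(F)F)(CC(F)F)[O:3][OH:9]`, and the hydrogen member is `C[C:8](C)=[O+:3][O-:9].C[OH:7]>>C[C:8](C)([O:3][OH:9])[O:7]C`. The pair shown is made of two reactions of a single class: from left to right as drawn, an addition of the O-H bond of a single water or alcohol molecule across a carbonyl oxide, computed in the gas phase each time.

In both the difluoromethyl member and the hydrogen member, methanol stands on the left-hand side, its oxygen O7 bonded to the hydrogen H7 and to a methyl group. Beside it stands a carbonyl oxide, in which C8 is doubly bonded to the positively charged O3, and O3 is singly bonded to the negatively charged terminal O9. The right-hand side of each reaction is one uncharged molecule, in which C8 bears both O3 and O7, and the chain from C8 through O3 and O9 ends in H7. Two bonds are new on the right-hand side: C8-O7, which joins the methanol oxygen to the carbonyl oxide carbon, and O9-H7, which puts the alcohol hydrogen on the terminal oxygen. O7-H7 is gone, and C8-O3 drops to a single bond. In the hydrogen member, C8 bears two methyl groups. In the difluoromethyl member, a difluoromethyl group stands in place of one hydrogen atom of each of these methyl groups. The two difluoromethyl groups sit further off from the atoms whose bonds change, each separated from C8 by one methylene carbon, on the left-hand side and on the right-hand side alike.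

Two reaction energies within 1.0 kcal/mol of each other are too close to call; otherwise the more negative one is named as the lower; the four numbers rest on the structures optimised at B3LYP-D3(BJ)/def2-SVP, on which the harmonic frequencies are computed at the same level; a reaction energy is, for both members, the difference between the separate, relaxed molecules of the two sides, left-hand side subtracted from right-hand side; the level B3LYP-D3(BJ)/def2-SVP and the gas phase are common to the four reaction energies; each free energy is that of ideal gases at 1 atm and 298.15 K; two molecules end as one in both reactions: translation and rotation are given up for vibration, a loss of entropy that the free energy counts and the electronic energy does not. The reaction energies in electronic energy are -46.4 kcal/mol (the difluoromethyl member) and -43.7 kcal/mol (the hydrogen member): the difluoromethyl member is lower in reaction energy by 2.7 kcal/mol. For the reaction energy in free energy the calculation returns -30.6 kcal/mol for the difluoromethyl member and -28.1 kcal/mol for the hydrogen member, so that the difluoromethyl member lies 2.5 kcal/mol lower. Run the hydrogen member's reaction forwards and the difluoromethyl member's backwards, on paper: the energy of that exchange is the hydrogen member's reaction energy less the difluoromethyl member's. On going from electronic energy to free energy the reaction energy of the difluoromethyl member shifts by +15.8 kcal/mol, the one of the hydrogen member by +15.6 kcal/mol; that takes the difference from +2.7 kcal/mol to +2.5 kcal/mol: a change of 0.2 kcal/mol. For 132 pairs from 95 reactions of the class, signs aside, the median is 15.4 kcal/mol for a reaction energy's shift and 0.7 kcal/mol for a difference's change, and 1.6 kcal/mol bounds the change in eight pairs out of ten; a lower member is named in electronic energy in 87 pairs; in free energy that member stays lower in 79, gives way in 1, and the call is too close in 7; that count includes this pair. Given a further pair from this class, no correction is applied: the difference in electronic energy is taken over in free energy, and eight times out of ten that misses by 1.6 kcal/mol or less; in 79 of the 87 ranked pairs the lower member stays the same; single reaction energies are shifted at least twice as much, 15.4 kcal/mol against 0.7 kcal/mol in the median; whether the harmonic treatment is right in itself, these counts do not say. In this pair the difference changes by 0.2 kcal/mol, within the rule's 1.6 kcal/mol; the ranking is the same both times: the difluoromethyl member lies lower in electronic energy and in free energy.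

How often such an estimate holds was counted on some computed cases of the class; for further cases it may hold less often.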